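Which bonds change in `N[O:3][CH2:2][C@H:9](N)[CH3:6]>>N[O:3][C@H:9](N)[CH2:2][CH3:6]`, what barrier does this step have in two kinds of calculation, and where does it stand among its like? C2-C6 and C9-O3 have to be made, and C9-C6 and C2-O3 have to be broken. A carbon-carbon bond forms, a carbon-oxygen bond forms, a carbon-carbon bond breaks and a carbon-oxygen bond breaks: this pattern the step shares with the other members of its class, steps that start from one molecule, all from two public data sets, all recomputed alike. The class takes in which changing bonds share an atom and leaves out all else in a structure; in size the members go up to 10 non-hydrogen atoms. The reactant is an open chain with no ring in it. C2 is a methylene carbon that bears the aminooxy group through O3, and the other neighbour of O3 is a terminal amino nitrogen. C2 is bonded to C9, a carbon that carries one hydrogen, an amino group and the methyl carbon C6. C6 is attached to C9 alone. At the saddle point the reacting atoms C2, O3, C9 and C6 form a ring of four atoms. In the product, C2-C6 is the new bond of an ethyl group, with C2 as its methylene carbon. C9 now bears the hydrogen, the amino group, that ethyl group and, through the new bond C9-O3, the aminooxy group. On geometries from B3LYP-D3(BJ)/def2-SVP throughout: electronic energies in the gas phase, with barriers from the minimum at the reactant end of the path. 88.6 kcal/mol at M06-2X/def2-TZVP, 87.7 kcal/mol at ωB97M-V/def2-TZVP: this step's barrier moves by -0.9 kcal/mol between the two. That move has a median of -1.0 kcal/mol in its class (95 steps computed alike) and runs from -2.8 kcal/mol to -0.1 kcal/mol in eight of ten: this step lies inside that span. A median move of -1.0 kcal/mol against an allowance of 1.8 kcal/mol: on a next step of this class computed alike the median settles little; the barrier at M06-2X/def2-TZVP with the median added came within that allowance of the barrier at ωB97M-V/def2-TZVP in eight of ten or more of these steps. Taken as it is, this step's barrier at M06-2X/def2-TZVP misses the one at ωB97M-V/def2-TZVP by 0.9 kcal/mol; with the median added it reads 87.6 kcal/mol and misses by 0.1 kcal/mol: within the allowance. This step belongs to the 95 steps counted.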